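`O=C1CC[N+:4](=[CH2:9])[N-:8]1.C/[CH:7]=[CH:5]\CC#N>>C[C@@H:7]1[N:8]2C(=O)CC[N:4]2[CH2:9][C@@H:5]1CC#N`

`O=C1CC[N+:4](=[CH2:9])[N-:8]1.C/[CH:7]=[CH:5]\OC(F)(F)F>>C[C@@H:7]1[N:8]2C(=O)CC[N:4]2[CH2:9][C@@H:5]1OC(F)(F)F`

The pair shown is made of two reactions of a single class: each time, from left to right as drawn, a 1,3-dipolar cycloaddition of an azomethine imine to an alkene.

One group is all that changes: the group on C5 of the alkene, cyanomethyl in the cyanomethyl member and trifluoromethoxy in the trifluoromethoxy member. In the cyanomethyl member a methylene carbon is bonded to C5 and carries the cyano group; in the trifluoromethoxy member an oxygen is bonded to C5 and carries the trifluoromethyl group.

Left-hand side, same layout in both members: two separate molecules. One is the azomethine imine, a five-membered ring in which N4 and N8 are bonded to each other. N4 has the positive formal charge and a double bond out to the methylene carbon C9; N8 has the negative formal charge and is bonded to the ring carbonyl carbon. The other molecule is the alkene, with a double bond between C5 and C7; C7 bears a methyl group.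

Right-hand side: one molecule with two fused five-membered rings. Two bonds form, C9-C5 and N8-C7. C9-N4 drops to a single bond, C5-C7 drops to a single bond, and both formal charges are gone. The new ring runs through N4, C9, C5, C7 and N8 and shares the nitrogen-nitrogen bond with the old ring.

The changed group stands directly on an atom whose bonds change, C5, on both sides: on an alkene carbon on the left, on a ring carbon bonded to C9 and C7 on the right.

Lower means more negative or less positive, and a lower member is named only where the two differ by more than 1.0 kcal/mol; reactants and products keep the structures optimised at B3LYP-D3(BJ)/def2-SVP, where their harmonic frequencies are computed as well; one definition serves both members: right-hand side less left-hand side, taken between the separate, relaxed molecules of the two sides; only the kind of energy changes; level and medium stay B3LYP-D3(BJ)/def2-SVP and the gas phase; the conditions behind a free energy are an ideal gas at 1 atm for each molecule, and 298.15 K; both reactions join two molecules into one; the entropy lost with the free motion of two molecules enters only the free energy, with a plus sign.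

The reaction energies in electronic energy are -44.7 kcal/mol (the cyanomethyl member) and -42.5 kcal/mol (the trifluoromethoxy member); the cyanomethyl member's reaction energy is the lower of the two, by 2.2 kcal/mol.

In free energy, -24.9 kcal/mol is computed as the reaction energy of the cyanomethyl member, -23.5 kcal/mol as that of the trifluoromethoxy member: a difference of 1.4 kcal/mol, and the cyanomethyl member lies lower.

The difference, the trifluoromethoxy member's reaction energy less the cyanomethyl member's, is itself a reaction energy: that of a formal exchange, the trifluoromethoxy member's reaction run forwards and the cyanomethyl member's run backwards.

From electronic energy to free energy, +19.8 kcal/mol is the shift of the cyanomethyl member's reaction energy and +19.0 kcal/mol that of the trifluoromethoxy member's; the difference between the two changes by 0.8 kcal/mol, from +2.2 kcal/mol to +1.4 kcal/mol.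

For 288 counted pairs from 303 reactions of the class, a pair's difference changes by a median of 0.5 kcal/mol, against 18.9 kcal/mol for a reaction energy alone, both as sizes; in eight pairs out of ten the change is 0.9 kcal/mol or less; ranking is possible in electronic energy for 200 pairs: in free energy the ranking comes out the same in 175, opposite in none, too close to call in 25; this pair is one of the pairs counted for the class.

On a further pair from this class, estimate the difference in free energy by the one in electronic energy; eight times out of ten the two lie within 0.9 kcal/mol; the lower member stays the lower in 175 of 200 pairs that can be ranked; single reaction energies are shifted at least twice as much, 18.9 kcal/mol against 0.5 kcal/mol in the median; what is measured is the change of the kind of energy, not the error of the harmonic treatment.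

Carried over unchanged, this pair's difference would be off by 0.8 kcal/mol, within the 0.9 kcal/mol allowed; in electronic energy as in free energy, the lower reaction energy belongs to the cyanomethyl member.

How often such an estimate holds was counted on some computed cases of the class; for further cases it may hold less often.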